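In the reaction `CC(=O)O[C@H:2]1[CH:1]=[N:7][CH2:5]1>>CC(=O)O/[CH:2]=[CH:1]/[N:7]=[CH2:5]`, an acetoxy group sits on the ring carbon C2, bound through its ester oxygen, and C2 is the one stereocentre of the reactant. The step drawn here, read from left to right, is a four-electron ring opening of a 1-azetine. The reactant holds a four-membered ring, and going around it one meets C2, C1, N7 and C5. C2 bears the acetoxy oxygen and one hydrogen, and its two ring bonds run to C1 and C5. Its neighbour C1 bears one hydrogen and is doubly bonded to N7. N7 bears no hydrogen and no substituent: its bonds go to C1 and C5 alone. C5 is a methylene group between N7 and C2, with two hydrogens and no other substituent. The acetoxy group consists of the ester oxygen, a carbonyl group and a methyl group, and none of its bonds stands among those that change. All four bonds of the ring do change. C2-C5 breaks, and the ring is lost with it; this is the one bond that breaks, and no new pair of atoms is joined. C2-C1 rises to a double bond. N7-C5 rises to a double bond. C1-N7 drops to a single bond. The product is an open chain in which C5 is a methylene end on N7, C1 bears its one hydrogen, and C2 is an alkene carbon with the acetoxy oxygen and one hydrogen. The stereocentre is gone, and the acetoxy oxygen and N7 are drawn trans across C2-C1. Both barriers count from the reactant at its lowest located minimum, at B3LYP-D3(BJ)/def2-SVP in the gas phase, with geometries and harmonic frequencies of that level; in this class one molecule passes through the saddle point. Vibrations keep half a quantum each even at absolute zero: the zero-point energy; its change on the way to the saddle point goes into the barrier. The barrier goes from 27.9 kcal/mol in electronic energy to 26.2 kcal/mol with zero-point energy: by -1.7 kcal/mol. 329 reactions of the class are counted: their median correction is -1.8 kcal/mol, and four of five run from -2.1 kcal/mol to -1.5 kcal/mol. A margin of 0.3 kcal/mol around the electronic barrier less 1.8 kcal/mol took in at least four in five of these reactions: keep it for a further reaction. Here: 27.9 kcal/mol less 1.8 kcal/mol leaves 26.1 kcal/mol, against 26.2 kcal/mol computed: 0.1 kcal/mol apart, inside the margin.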